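The 3-nitrophenyl member: `C[C@H:6]1[O:3][C:5](=O)[CH2:2][CH:9]=[C:7]1c1cccc([N+](=O)[O-])c1>>C/[CH:6]=[C:7](\c1cccc([N+](=O)[O-])c1)[CH:9]=[CH2:2].O=[C:5]=[O:3]`. The isopropyl member: `CC(C)[C:7]1=[CH:9][CH2:2][C:5](=O)[O:3][C@H:6]1C>>CC(C)/[C:7]([CH:9]=[CH2:2])=[CH:6]\C.O=[C:5]=[O:3]`. One class holds both reactions shown: taken from left to right as drawn, either one is a retro-hetero-Diels-Alder loss of carbon dioxide from a 3,6-dihydro-2-pyranone to a diene.

The two reactions differ in one group on C7: a 3-nitrophenyl group in the 3-nitrophenyl member, an isopropyl group in the isopropyl member. The left-hand side of each reaction is one molecule, built on a six-membered ring of C6, O3, C5, C2, C9 and C7, with a carbonyl oxygen on C5 and a methyl group on C6. The right-hand side is two molecules: a diene, whose four-carbon chain runs C2, C9, C7, C6, and carbon dioxide, which holds C5, O3 and the carbonyl oxygen. In both members, C2-C5 and C6-O3 are lost. The right-hand side joins no pair of atoms that the left-hand side leaves unbonded. C2-C9 and C7-C6 each rise to a double bond, O3-C5 rises to a double bond, and C9-C7 drops to a single bond. On both sides the changed group stands directly on C7, an atom whose bonds change. It is attached through a carbon of the benzene ring in the 3-nitrophenyl member and through the central carbon of the isopropyl group in the isopropyl member. C7 is bonded to C6, the atom that loses O3, and to C9, while C2 and C5 lie further off. The nitro group stands two ring positions from the ring carbon bonded to C7.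

The four numbers rest on the structures optimised at B3LYP-D3(BJ)/def2-SVP; one definition serves both members: right-hand side less left-hand side, taken between the separate, relaxed molecules of the two sides; only the level changes; the reaction energies stay electronic and in the gas phase; lower means more negative or less positive, and a lower member is named only where the two differ by more than 1.0 kcal/mol. For the reaction energy at M06-2X/def2-TZVP the calculation returns 2.4 kcal/mol for the 3-nitrophenyl member and 7.7 kcal/mol for the isopropyl member: the 3-nitrophenyl member is lower in reaction energy by 5.3 kcal/mol. The reaction energies at ωB97M-V/def2-TZVP are 2.8 kcal/mol (the 3-nitrophenyl member) and 8.1 kcal/mol (the isopropyl member): the 3-nitrophenyl member is lower in reaction energy by 5.3 kcal/mol. On paper, the isopropyl member's reaction forwards and the 3-nitrophenyl member's backwards add up to an exchange, whose energy is the isopropyl member's reaction energy less the 3-nitrophenyl member's. Between M06-2X/def2-TZVP and ωB97M-V/def2-TZVP the shifts in reaction energy are +0.4 kcal/mol for the 3-nitrophenyl member, +0.4 kcal/mol for the isopropyl member: the difference stays at +5.3 kcal/mol, the same to the tenth. For 387 pairs from 306 reactions of the class, the median sizes are 0.3 kcal/mol for the shift of a reaction energy and 0.3 kcal/mol for the change of a difference; in eight pairs out of ten the change stays at 0.6 kcal/mol or less; ranking is possible at M06-2X/def2-TZVP for 272 pairs: at ωB97M-V/def2-TZVP the ranking comes out the same in 255, opposite in none, too close to call in 17; that count includes this pair. On a further pair from this class, no correction is applied: the difference at M06-2X/def2-TZVP is taken over at ωB97M-V/def2-TZVP, and eight times out of ten that misses by 0.6 kcal/mol or less; the ranking is kept in 255 of 272 ranked pairs; for a single reaction energy the median shift, 0.3 kcal/mol, is not above the 0.3 kcal/mol by which a difference changes; the 0.6 kcal/mol reflects how the differences scatter, not how accurate either level is. In this pair the difference is the same to the tenth at both settings, within the rule's 0.6 kcal/mol; at M06-2X/def2-TZVP as at ωB97M-V/def2-TZVP, the lower reaction energy belongs to the 3-nitrophenyl member.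

How often such an estimate holds was counted on some computed cases of the class; for further cases it may hold less often.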